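The reaction as drawn is `N#Cc1cccc([N:9]=[N+:7]=[N-:2])c1.C/[CH:1]=[CH:8]\[N+](=O)[O-]>>C[C@@H:1]1[N:2]=[N:7][N:9](c2cccc(C#N)c2)[C@@H:8]1[N+](=O)[O-]`. In the azide, N9 carries a benzene ring with a cyano group in the meta position, N7 is the middle atom, and N2 is the terminal nitrogen. In the alkene, C8 carries the nitro group and C1 the methyl group.

Two bonds form, N9-C8 and N2-C1. They close a ring of five atoms: C1, N2, N7, N9 and C8. C8-C1 drops to a single bond, and N9-N7 drops to a single bond as well. As drawn, from left to right, this step is a 1,3-dipolar cycloaddition of an azide to an alkene.

How high is the barrier of this step, and which number carries that name? One saddle point can be quoted as several numbers, each of them correct. Unless something else is named, an energy here is an electronic energy at ωB97M-V/def2-TZVP on geometries from B3LYP-D3(BJ)/def2-SVP in the gas phase and a barrier is counted from the separated molecules. On this convention the step has a barrier that comes to 18.6 kcal/mol above the separated molecules, in electronic energy at ωB97M-V/def2-TZVP//B3LYP-D3(BJ)/def2-SVP in the gas phase.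

What happens once the vibrations enter, beginning with zero-point energy? The step now has a barrier that comes to 19.7 kcal/mol above the separated molecules, in electronic energy with zero-point energy at ωB97M-V/def2-TZVP//B3LYP-D3(BJ)/def2-SVP in the gas phase.

And enthalpy? The calculation gives a barrier that comes to 19.1 kcal/mol above the separated molecules, in enthalpy at ωB97M-V/def2-TZVP//B3LYP-D3(BJ)/def2-SVP in the gas phase.

What does free energy make of the same saddle point? Free energy brings a barrier that comes to 33.3 kcal/mol above the separated molecules, in free energy (harmonic, 1 atm) at ωB97M-V/def2-TZVP//B3LYP-D3(BJ)/def2-SVP in the gas phase.

How are the soft vibrations handled? The treatment of low modes after Grimme gives each vibration an entropy between that of a harmonic oscillator and that of a free rotor, the closer to the rotor the softer the vibration, while zero-point energy and enthalpy stay harmonic. On this treatment the step comes out with a barrier that comes to 33.9 kcal/mol above the separated molecules, in free energy (low modes after Grimme, 1 atm) at ωB97M-V/def2-TZVP//B3LYP-D3(BJ)/def2-SVP in the gas phase.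

Which numbers belong to the other standard state? Harmonic vibrations give a barrier that comes to 31.4 kcal/mol above the separated molecules, in free energy (harmonic, 1 M) at ωB97M-V/def2-TZVP//B3LYP-D3(BJ)/def2-SVP in the gas phase. Low modes after Grimme give a barrier that comes to 32.1 kcal/mol above the separated molecules, in free energy (low modes after Grimme, 1 M) at ωB97M-V/def2-TZVP//B3LYP-D3(BJ)/def2-SVP in the gas phase.

From where is the barrier counted? Up to here the zero has been the separated molecules. A second zero is the complex that the two partners form. From that complex the step has a barrier that comes to 24.3 kcal/mol above the complex of the two partners, in electronic energy at ωB97M-V/def2-TZVP//B3LYP-D3(BJ)/def2-SVP in the gas phase. Low modes after Grimme at the same zero bring a barrier that comes to 26.6 kcal/mol above the complex of the two partners, in free energy (low modes after Grimme, 1 atm) at ωB97M-V/def2-TZVP//B3LYP-D3(BJ)/def2-SVP in the gas phase.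

How far apart do the two zeros lie? Counted from the complex of the two partners the barrier in electronic energy at B3LYP-D3(BJ)/def2-SVP in the gas phase is 8.2 kcal/mol higher than counted from the separated molecules. Keep basis-set superposition in mind: with a double-zeta basis, partners that sit close use each other's basis functions, so the complex and the saddle point both come out a few kcal/mol too low relative to the separated molecules.

Where does the step lead? The step shows a reaction energy of -21.5 kcal/mol between the minima at the two ends of the path, in electronic energy at B3LYP-D3(BJ)/def2-SVP in the gas phase. The step has a reaction energy of -27.9 kcal/mol between the minima at the two ends of the path, in electronic energy at ωB97M-V/def2-TZVP//B3LYP-D3(BJ)/def2-SVP in the gas phase.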